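`C[N:2]([C:9](OC1CC1)=[O:4])[Si:8](C)(C)C>>C/[N:2]=[C:9](\OC1CC1)[O:4][Si:8](C)(C)C`

`C[N:2]([C:9](OCC#N)=[O:4])[Si:8](C)(C)C>>C/[N:2]=[C:9](\OCC#N)[O:4][Si:8](C)(C)C`

The two reactions shown share their class: either one, taken from left to right as drawn, is a 1,3-shift of a silyl group from nitrogen to oxygen.

The one change between the two structures is the group on the unlabelled oxygen attached to C9: a cyclopropyl ring in the cyclopropyl member, and in the cyanomethyl member a cyanomethyl group, which is a methylene with a cyano group at its end. On the left-hand side of each reaction stands a carbamate with a methyl group and a trimethylsilyl group on N2; Si8 is the silicon of that trimethylsilyl group, and O4 is the carbonyl oxygen on C9. On the right-hand side stands its isomer. That side has the new Si8-O4 bond, and the Si8-N2 bond is gone. N2-C9 rises to a double bond, and C9-O4 drops to a single bond. These changes are the same in both members. The changed group sits on no atom whose bonds change and next to none: on both sides of each reaction, the unlabelled oxygen separates it from C9.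

Lower means further towards the negative; at 1.0 kcal/mol or less apart, two reaction energies are too close to call; only the level changes; the reaction energies stay electronic and in the gas phase; for both members the reaction energy is taken between the reactant and the product, each at its lowest located minimum, right-hand side less left-hand side; the same structures, those optimised at B3LYP-D3(BJ)/def2-SVP, are used at both levels.

At B3LYP/def2-SVP the reaction energy of the cyclopropyl member is 8.7 kcal/mol and that of the cyanomethyl member 9.9 kcal/mol: a difference of 1.2 kcal/mol, and the cyclopropyl member lies lower.

At B3LYP-D3(BJ)/def2-SVP the cyclopropyl member shows a reaction energy of 11.1 kcal/mol, the cyanomethyl member one of 10.8 kcal/mol, 0.3 kcal/mol from each other: no lower member is named.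

On paper, the cyanomethyl member's reaction forwards and the cyclopropyl member's backwards add up to an exchange, whose energy is the cyanomethyl member's reaction energy less the cyclopropyl member's.

Between B3LYP/def2-SVP and B3LYP-D3(BJ)/def2-SVP the shifts in reaction energy are +2.4 kcal/mol for the cyclopropyl member, +0.9 kcal/mol for the cyanomethyl member; with its sign, the difference is +1.2 kcal/mol before and -0.3 kcal/mol after the change, 1.5 kcal/mol apart.

Within the class (244 counted pairs from 171 reactions), this change of level shifts a reaction energy by 1.9 kcal/mol and the difference within a pair by 0.2 kcal/mol, median sizes; in eight pairs out of ten the difference changes by at most 0.5 kcal/mol; 115 pairs can be ranked at B3LYP/def2-SVP, and at B3LYP-D3(BJ)/def2-SVP the ranking is unchanged in 104, reversed in none and lost, as too close, in 11; this pair was itself counted.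

For a pair of the class that was not counted, take the difference at B3LYP-D3(BJ)/def2-SVP to be its value at B3LYP/def2-SVP: within 0.5 kcal/mol of that value eight times out of ten; of the 115 ranked pairs the ranking survives in 104; one reaction energy alone shifts by 1.9 kcal/mol in the median, at least double the 0.2 kcal/mol of a difference; the 0.5 kcal/mol reflects how the differences scatter, not how accurate either level is.

This pair's own difference changes by 1.5 kcal/mol between the two settings, outside the rule's 0.5 kcal/mol; the ranking that can be given at B3LYP/def2-SVP, with the cyclopropyl member lower, is too close to call at B3LYP-D3(BJ)/def2-SVP.

How often such an estimate holds was counted on some computed cases of the class; for further cases it may hold less often.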